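`[CH2:6]=[S+:3][O-:7].C[C:1](C)=[CH:9]C=O`

Two methyl groups sit on C1 and a formyl group and one hydrogen on C9 in the reaction as drawn, `[CH2:6]=[S+:3][O-:7].C[C:1](C)=[CH:9]C=O>>C[C:1]1(C)[O:7][S:3][CH2:6][C@H:9]1C=O`.

The step drawn here, read from left to right, is a 1,3-dipolar cycloaddition of a sulfine (a thiocarbonyl oxide) to an alkene.

What does each molecule bring? The sulfine `[CH2:6]=[S+:3][O-:7]` is a chain of three atoms: the methylene end C6, then S3, which carries a positive formal charge, then O7, which carries a negative one. The alkene `C[C:1](C)=[CH:9]C=O` has its double bond between C1 and C9.

Which bonds change? Two bonds form: C6-C9 joins the methylene end to the carbon bearing the formyl group, and O7-C1 joins the oxygen to the carbon bearing the methyl groups. C6-S3 drops to a single bond, and C9-C1 drops to a single bond.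

What is drawn on the product side? The product `C[C:1]1(C)[O:7][S:3][CH2:6][C@H:9]1C=O` has a five-membered ring with oxygen and sulfur as neighbours, it carries no formal charges, and C9 is drawn with a defined configuration.

Barriers are heights above the separated molecules; one level serves throughout, B3LYP-D3(BJ)/def2-SVP, and the energies are electronic; the structures are the gas-phase ones throughout, and a solvent model is laid on them in single-point calculations.

For this step the calculation gives a barrier of 7.4 kcal/mol in the gas phase and of 8.9 kcal/mol in a conductor-like polarizable continuum model of acetonitrile; that makes a shift of +1.5 kcal/mol.

Among the steps counted for the class, 492 in all, the shifts centre on a median of +2.5 kcal/mol, with eight of ten inside +1.2 kcal/mol to +3.6 kcal/mol; this step belongs to those counted and lies within that span.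

Should a further step of the class come up, add 2.5 kcal/mol to its barrier in the gas phase to estimate the one in the conductor-like model of acetonitrile; the margin that goes with the estimate is 1.3 kcal/mol, the farthest that the span runs from its median; the margin takes up the spread of the shift: how near a continuum model comes to a real solvent is another matter; more than half of the median shift is margin here (1.3 kcal/mol of 2.5 kcal/mol): the direction carries to a further step, the size much less so.

Worked through for this step, 7.4 kcal/mol plus 2.5 kcal/mol equals 9.9 kcal/mol, and the calculation in the conductor-like model of acetonitrile has 8.9 kcal/mol, so that 1.0 kcal/mol lies between the two, inside the margin; the barrier in the gas phase, left as it is, lies 1.5 kcal/mol from the value computed in the conductor-like model of acetonitrile. The def2-SVP basis is too small for the bonds of oxidised sulfur. On the same geometries the more reliable ωB97M-V/def2-TZVP gives this step a gas-phase barrier of 16.4 kcal/mol.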